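In `[H]/N=[CH:4]\[N+:7](=[CH2:1])[CH-:6]C>>[H]/N=[CH:4]\[CH:6](C)[N:7]=[CH2:1]`, the negatively charged carbon C6 bears a methyl group and one hydrogen, and it stands next to the positively charged nitrogen N7, which also carries the methylene end C1 by a double bond and the imine carbon C4 by a single bond. The bonds that change in this step: a carbon-carbon bond forms and a carbon-nitrogen bond breaks; the members of its class, steps that start from one molecule, drawn from a public data set and recomputed here, share this pattern. The class takes in which changing bonds share an atom and leaves out all else in a structure; in size the members go up to 10 non-hydrogen atoms. The reactant is an open chain with two opposite formal charges on adjacent atoms, N7 and C6. C4 bears one hydrogen and a double bond to an unlabelled imine nitrogen, and that nitrogen bears a hydrogen of its own. The new bond joins the charged carbon to the imine carbon: C6-C4 forms and C4-N7 breaks, which carries the imine unit from N7 to the neighbouring C6. At the saddle point C4, C6 and N7 form a three-membered ring, with C1 outside it. The product is neutral at every atom: C6 now bears four substituents, namely C4, the methyl group, its hydrogen and N7, and N7 now bears two carbons, C6 and C1. On geometries from B3LYP-D3(BJ)/def2-SVP throughout: electronic energies in the gas phase, with barriers from the minimum at the reactant end of the path. The barrier of this step: 27.3 kcal/mol at B3LYP-D3(BJ)/def2-SVP; 25.9 kcal/mol at ωB97M-V/def2-TZVP; the move, -1.4 kcal/mol. Of its class 155 steps are computed alike: for them that move has a median of +0.3 kcal/mol, and eight of ten lie between -5.1 kcal/mol and +6.3 kcal/mol: this step lies inside that span. A small median move, +0.3 kcal/mol: the allowance is what to mind; the barrier at ωB97M-V/def2-TZVP of a next step computed alike is estimated by its barrier at B3LYP-D3(BJ)/def2-SVP with the class's median added, give or take 6.0 kcal/mol: of the steps counted, eight of ten or more bear that out. With nothing added this step's barrier at B3LYP-D3(BJ)/def2-SVP lies 1.4 kcal/mol from the one at ωB97M-V/def2-TZVP; the class's median brings it to 27.6 kcal/mol, which is 1.7 kcal/mol off: within the allowance; for this one step adding the median widens the miss. This step belongs to the 155 steps counted.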